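`[BH3-:3][NH3+:4].C[C@H](OC(F)(F)F)[CH:9]=[O:5]`

The carbonyl carbon C9 carries O5 and a single hydrogen, and its neighbouring carbon bears a methyl group and a trifluoromethoxy group. In the other molecule, B3 has a formal negative charge and three hydrogens, H3 among them, while N4 has a formal positive charge and three hydrogens, H4 among them; B3 and N4 are bonded to each other. The step as drawn is `[BH3-:3][NH3+:4].C[C@H](OC(F)(F)F)[CH:9]=[O:5]>>[BH2:3][NH2:4].C[C@H](OC(F)(F)F)[CH2:9][OH:5]`. As drawn, from left to right, this step is a transfer of two hydrogens from an amine borane to a carbonyl group. Partner A is `[BH3-:3][NH3+:4]`, which bears H3, H4, B3 and N4, and partner B is `C[C@@H]([CH:9]=[O:5])OC(F)(F)F`, which bears O5 and C9. Two bonds form, H3-C9 and H4-O5, and two break, B3-H3 and H4-N4, while C9-O5 drops to a single bond.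

From the structures alone, the forecaster reasoned that B3-H3 was the weaker bond and that its hydrogen was the better nucleophile toward the carbonyl carbon. The forecaster argued that the trifluoromethoxy group would make C9 more electrophilic and O5 a poorer proton acceptor. Hydride delivery to C9 should therefore run ahead, and the proton should reach O5 only once substantial negative charge had built up there. The breaking B3-H3 bond should thus stand further along than the forming H4-O5 bond at the transition state, with B3-H3 noticeably stretched and H4-O5 still long. The forecaster expected inductive activation to pull the barrier down relative to a simple alkyl aldehyde, and the cost of bringing two molecules into a tight cyclic arrangement should push it up in free energy.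

The path starts from an H4-N4 distance of 1.03 Å at the reactant end of the path and a B3-H3 distance of 1.23 Å. The calculation then arrives at H4-O5 at 1.41 Å and H3-C9 at 1.42 Å and H4-N4 at 1.12 Å and B3-H3 at 1.35 Å at the transition state. The forecast of 1.45 Å for H4-O5 was 0.04 Å too long, which counts as a hit. On the breaking bond at boron, the forecast of 1.35 Å for B3-H3 was exactly right, which counts as a hit.

How far has each bond come? Bond orders are Wiberg bond orders in the IAO basis and charges are IAO charges, at B3LYP-D3(BJ)/def2-SVP. Of the two bonds that form, the bond order of H3-C9 at the transition state, 0.39, is larger than that of H4-O5, 0.25. Of the two bonds that break, the bond order of B3-H3 at the transition state, 0.54, is smaller than that of H4-N4, 0.64. B3-H3 has made 44% of its change in bond order at the transition state, and H4-O5 has made 26% of its change in bond order. The blind forecast that B3-H3 would be further along than H4-O5 at the transition state holds: B3-H3 is further along than H4-O5 at the transition state. The hydrogen H4 moves between N4 and O5, and along the path H4-O5 and H4-N4 change together. On average the four forming and breaking bonds stand at 34% of their change in bond order at the transition state, and the saddle point is early.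

Which partner gives up electrons on the way to the saddle point? Partner A has given up 0.27 e of charge at the transition state, and partner B has taken up 0.27 e of charge at the transition state. Between the frontier orbitals of the two partners, the gap from the HOMO of partner A to the LUMO of partner B at B3LYP-D3(BJ)/def2-SVP, 5.9 eV, is smaller than the gap from the HOMO of partner B to the LUMO of partner A at B3LYP-D3(BJ)/def2-SVP, 7.8 eV.

The energetics come next. The level is ωB97M-V/def2-TZVP//B3LYP-D3(BJ)/def2-SVP in the gas phase and the energies are given in free energy (harmonic, 1 M), unless something else is named; a barrier is counted from the separated molecules. What does it take to bend each partner into shape? The electronic distortion energy of partner A at B3LYP-D3(BJ)/def2-SVP in the gas phase, 16.1 kcal/mol, is larger than that of partner B, 12.2 kcal/mol. Against this cost stands an electronic interaction energy of -33.0 kcal/mol between the two distorted partners at the transition state at B3LYP-D3(BJ)/def2-SVP in the gas phase. How high is the climb, and where does the step end? Passage over the saddle point costs a barrier of 10.9 kcal/mol in free energy (harmonic, 1 M) above the separated molecules at ωB97M-V/def2-TZVP//B3LYP-D3(BJ)/def2-SVP in the gas phase. The blind forecast of 20.0 kcal/mol for the barrier in free energy (harmonic, 1 M) above the separated molecules at ωB97M-V/def2-TZVP//B3LYP-D3(BJ)/def2-SVP in the gas phase was 9.1 kcal/mol too high. The step closes with a reaction energy in free energy (harmonic, 1 M) between the separate, relaxed molecules of the two sides at ωB97M-V/def2-TZVP//B3LYP-D3(BJ)/def2-SVP in the gas phase that comes to -26.2 kcal/mol.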